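Look at the reaction on the board: `CO/[CH:1]=[CH:9]/C.FC(F)(F)[C:3](=[O:10])[O:5][OH:4]>>CO[C@H:1]1[C@H:9](C)[O:4]1.FC(F)(F)[C:3]([OH:10])=[O:5]`. Which bonds have to be made and which have to be broken? C9-O4 and C1-O4 form, H4-O10 forms, and O4-H4 and O4-O5 break. That makes three new bonds and two lost ones, all in the same step.

Now read the two partners. On the left you have an alkene with a methoxy group on C1 and a methyl group on C9, and each of these carbons also carries one hydrogen. Beside it stands trifluoroperacetic acid. Its C3 bears the trifluoromethyl group, a double bond to O10 and a single bond to O5, and O5 runs on to O4, which ends in H4.

So what does O4 do? It starts with two bonds, to O5 and to H4, and it ends with two bonds, to C1 and to C9. Every bond at O4 is exchanged. C1, C9 and O4 close a three-membered ring, the epoxide on the right, with the methoxy group still on C1 and the methyl group still on C9.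

And the double bond of the alkene? C9-C1 drops to a single bond. Where does H4 go? It ends on O10, the carbonyl oxygen of the acid. C3-O10 drops to a single bond, and O5-C3 rises to a double bond. So the two oxygens on C3 swap their roles, and the second product is trifluoroacetic acid, with C3 still carrying the trifluoromethyl group.

How high is the barrier to all this?

Energies are electronic, at B3LYP-D3(BJ)/def2-SVP; the barrier is counted from the complex of the two partners; each number in a solvent rests on single points at the gas-phase geometries and is set against the gas phase; 0.5 kcal/mol or less counts as about the same. For this oxygen transfer, the calculation gives a barrier of 9.6 kcal/mol in the gas phase. With the conductor-like model, acetonitrile lowers the barrier by 3.6 kcal/mol; toluene lowers it by 1.9 kcal/mol. With SMD, acetonitrile lowers the barrier by 3.2 kcal/mol; toluene lowers it by 1.7 kcal/mol. The conductor-like model and SMD lie within 0.5 kcal/mol of each other in the barrier, for each solvent. Charges are IAO charges. The named atoms are the alkene carbons C1 and C9, the peroxide oxygens O4 and O5, the carbon C3 with its carbonyl oxygen O10, and the hydrogen H4: at them C9-O4, C1-O4 and H4-O10 form, O4-H4 and O4-O5 break, O5-C3 rises to a double bond, and C9-C1 and C3-O10 each drop to a single bond. The named atoms bear 0.21 e more charge, whatever its sign, at the transition state than at the reactant end of the path. Take 100 steps computed alike whose named atoms bear over 0.10 e more charge, signs aside, at the transition state: acetonitrile in the conductor-like model lowers the barrier in 62 of them, leaves it about the same in 21 and raises it in 17; this step is among the 62 with the lower barrier; in SMD acetonitrile lowers this step's barrier.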